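`C[C:3]#[N+:5][N-:1]c1ccccc1.C[N:6]=[CH2:9]`

What is the barrier of this step, and how does the number depend on the kind of energy quoted?

The ring in which the bonds change has five atoms, C3, N5, N1, C9 and N6, as the reaction drawn here makes plain: `C[C:3]#[N+:5][N-:1]c1ccccc1.C[N:6]=[CH2:9]>>C[C:3]1=[N:5][N:1](c2ccccc2)[CH2:9][N:6]1C`. The step drawn here, read from left to right, is a 1,3-dipolar cycloaddition of a nitrile imine to an imine. In the first reactant, C3 carries a methyl group and is triply bonded to N5, which bears a formal positive charge; N1, bonded to N5, bears the formal negative charge and the phenyl ring. In the second reactant, N6 carries a methyl group and is doubly bonded to the methylene carbon C9. Two bonds form, C3-N6 and N1-C9. N6-C9 drops to a single bond, and C3-N5 is drawn triple in the reactant and double in the product.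

Three questions stay open. How high is the saddle point? What happens to that figure as one kind of energy gives way to another? Where does the step end?

For all that comes, barriers are counted from the separated molecules; unless something else is named they are given in electronic energy, in the gas phase, at ωB97M-V/def2-TZVP//B3LYP-D3(BJ)/def2-SVP. The bare electronic energy comes first, and the calculation places the saddle point at a 2.4 kcal/mol barrier in electronic energy above the separated molecules at ωB97M-V/def2-TZVP//B3LYP-D3(BJ)/def2-SVP in the gas phase. The vibrations enter next, and zero-point energy leads to a 3.4 kcal/mol barrier in electronic energy with zero-point energy above the separated molecules at ωB97M-V/def2-TZVP//B3LYP-D3(BJ)/def2-SVP in the gas phase.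

The enthalpy of activation is the heat content of the saddle point minus that of the separated molecules, with zero-point and thermal vibrational energy counted in. For this quantity the step has a 2.9 kcal/mol barrier in enthalpy above the separated molecules at ωB97M-V/def2-TZVP//B3LYP-D3(BJ)/def2-SVP in the gas phase. At the geometry level, going from electronic energy to enthalpy at B3LYP-D3(BJ)/def2-SVP in the gas phase moves the barrier, counted from the separated molecules, by 0.5 kcal/mol, which counts as about the same.

What does free energy make of the same saddle point? The harmonic treatment yields a 15.5 kcal/mol barrier in free energy (harmonic, 1 atm) above the separated molecules at ωB97M-V/def2-TZVP//B3LYP-D3(BJ)/def2-SVP in the gas phase. At the geometry level, going from electronic energy to free energy (harmonic, 1 atm) at B3LYP-D3(BJ)/def2-SVP in the gas phase raises the barrier, counted from the separated molecules, by 13.1 kcal/mol. The treatment of the low modes is the next choice, and here the step shows a 15.9 kcal/mol barrier in free energy (low modes after Grimme, 1 atm) above the separated molecules at ωB97M-V/def2-TZVP//B3LYP-D3(BJ)/def2-SVP in the gas phase.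

The standard state is the remaining choice. The harmonic figure then reads as a 13.6 kcal/mol barrier in free energy (harmonic, 1 M) above the separated molecules at ωB97M-V/def2-TZVP//B3LYP-D3(BJ)/def2-SVP in the gas phase. With the low modes treated after Grimme, the step has a 14.0 kcal/mol barrier in free energy (low modes after Grimme, 1 M) above the separated molecules at ωB97M-V/def2-TZVP//B3LYP-D3(BJ)/def2-SVP in the gas phase.

Where does the path end? The step shows a reaction energy of -59.1 kcal/mol in electronic energy between the minima at the two ends of the path at ωB97M-V/def2-TZVP//B3LYP-D3(BJ)/def2-SVP in the gas phase. The calculation finds a reaction energy of -54.0 kcal/mol in electronic energy between the minima at the two ends of the path at B3LYP-D3(BJ)/def2-SVP in the gas phase.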